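`CN1CCN(C[CH:9]CCOc2cccc3ccccc23)CC1.COC(=O)[CH:8]=[CH2:5]`

The bonds at stake are C9-C5 and C5-C8, in the reaction `CN1CCN(C[CH:9]CCOc2cccc3ccccc23)CC1.COC(=O)[CH:8]=[CH2:5]>>COC(=O)[CH:8][CH2:5][C@H:9](CCOc1cccc2ccccc12)CN1CCN(C)CC1`. C9-C5 forms and C5-C8 turns into a single bond; nothing has to break.

As drawn, the step is an attack of a carbon radical on an alkene bearing an acceptor group.

What sits on the reacting atoms? In the substrate, C9 bears one hydrogen and an unpaired electron. It also carries a methylene group joined to a piperazine ring, whose other nitrogen bears a methyl group, and a two-carbon chain ending in an oxygen on a naphthalene ring system.

And the other partner? In the methyl acrylate, C5 is a bare methylene end and C8 bears the ester group. In the product, C8 is the carbon with the unpaired electron, next to the ester group, and C9 is a stereocentre.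

How far apart are C9 and C5 at the saddle, and how long is the double bond there? The computed structure shows C9-C5 of length 2.34 Å in the transition state and C5-C8 at 1.35 Å at the saddle point. Beside these stand C5-C8 at 1.32 Å at the path's start, C5-C8 at 1.48 Å at the product end of the path and C9-C5 at 1.54 Å in the path's last minimum.

How high is the barrier to making the new bond, and where does the step finish? For the energies, barriers count from the partners' complex, as gas-phase free energy (298 K and 1 atm, Grimme's treatment of low modes). OrbMol v2 (a neural network potential) produced the energies and geometries. The calculation returns a barrier of 6.3 kcal/mol. The step closes with a -23.9 kcal/mol reaction energy from one end of the path to the other. The barrier counts from one arrangement and conformer of the partners, and a lower one is not ruled out. The potential imitates ωB97M-V/def2-TZVPD.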